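In the lactam `C[N:5]1[C:2](=O)[CH2:1][C@@H:7]1c1cccc(C#N)c1`, a methyl group sits on N5 and a carbonyl oxygen on C2, C1 is a methylene carbon, and C7 bears one hydrogen and a phenyl ring with a cyano group meta to the point of attachment. The ring runs C1, C2, N5, C7 and back to C1, four members in all, so N5 and C2 make up an amide unit held inside the ring. C7 is the one stereocentre of the drawing. Opposite each other across this ring stand two pairs of bonds: C1-C2 faces C7-N5, and C1-C7 faces N5-C2. Cutting one such pair leaves two fragments of two ring atoms each, and the reaction as drawn cuts C1-C2 and C7-N5: `C[N:5]1[C:2](=O)[CH2:1][C@@H:7]1c1cccc(C#N)c1>>C[N:5]=[C:2]=O.N#Cc1cccc([CH:7]=[CH2:1])c1`. C1-C2 breaks and C7-N5 breaks in the same step. C1-C7 rises to a double bond, and N5-C2 rises to a double bond. The fragment holding N5 and C2 is `C[N:5]=[C:2]=O`, an isocyanate: N5 keeps its methyl group, C2 keeps its oxygen, and the two atoms now stand in a cumulated chain with that oxygen. The fragment holding C1 and C7 is `[CH2:1]=[CH:7]c1cccc(C#N)c1`, a styrene: C7 keeps its hydrogen and its aryl ring, C1 keeps its two hydrogens, and the vinyl group that results stands meta to the cyano group. No hydrogen changes its atom, and the cyano group and the methyl group stand outside the bonds that change. Neither product has a stereocentre. The ring is gone on the product side, and one molecule has become two. The drawn structures leave open how the two cleavages are timed along the path. What remains to be asked is how high the barrier of this one saddle point stands.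

Energies are electronic, at B3LYP-D3(BJ)/def2-SVP; the barrier is counted from the minimum at the reactant end of the path; each number in a solvent rests on single points at the gas-phase geometries and is set against the gas phase; 0.5 kcal/mol or less counts as about the same. The calculation gives a barrier of 49.9 kcal/mol in the gas phase for this cleavage. For acetonitrile, the conductor-like model lowers the barrier by 1.3 kcal/mol; SMD lowers it by 1.3 kcal/mol. For toluene, the conductor-like model lowers the barrier by 0.7 kcal/mol; SMD raises it by 0.2 kcal/mol: the second counts as about the same as in the gas phase. In the conductor-like model the barrier comes out 0.6 kcal/mol lower in acetonitrile than in toluene. The charges are IAO charges. The labelled atoms are C1, the methylene carbon, C2, the carbonyl carbon, N5, the nitrogen bearing the methyl group, and C7, the carbon bearing the aryl ring; C1-C2 and C7-N5 break at them, and C1-C7 and N5-C2 each rise to a double bond. Signs aside, the labelled atoms bear 0.19 e more charge at the transition state than at the reactant end of the path. Of every 100 steps computed alike whose labelled atoms bear over 0.10 e more charge, signs aside, at the transition state, acetonitrile in the conductor-like model lowers the barrier in 73, leaves it about the same in 20 and raises it in 7: this step is one of the 73 with the lower barrier; in SMD acetonitrile lowers this step's barrier.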